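The forecaster thought first of a single cyclic addition of the acid across one double bond of the allene. The reaction is `N[C:7](=[O:5])[OH:8].CC=[C:3]=[CH2:6]>>C/C=[C:3](/[O:5][C:7](N)=[O:8])[CH3:6]`. To name the two molecules, partner A is `N[C:7](=[O:5])[OH:8]`, which bears O5, C7, O8 and H8, and partner B is `[CH2:6]=[C:3]=CC`, which bears C3 and C6. As drawn, three bonds are made or lost. C3-O5 forms between the carbonyl oxygen and the central allenic carbon. C6-H8 forms at the methylene end. O8-H8 breaks. The atoms C3, O5, C7, O8, H8 and C6 make up a ring of six at the transition state. In the product the former carbonyl oxygen O5 is the ester oxygen, and O8 is the carbonyl oxygen of the enol carbamate.

On the barrier, the forecaster reasoned that the central allenic carbon should be the site open to attack by oxygen, and that the methylene end should accept the hydrogen readily. It reasoned that the amino group on C7 would push electron density toward O5, and that this would make O5 the readier nucleophile. The forecaster argued that the same donation should steady the carbamate fragment as H8 leaves. Against these helps, the forecaster judged that giving up an oxygen-hydrogen bond and passing the hydrogen to carbon in a ring would be costly without a catalyst. An uncatalysed thermal addition of this kind was expected to be slow, and the guessed barrier was set accordingly.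

On the geometry, the forecaster pictured the new carbon-oxygen contact as still stretched beyond a normal bond. The oxygen-hydrogen bond was expected to be clearly lengthened, with the hydrogen expected to lie partway toward C6. The forecaster concluded that making and breaking would stand at about the midpoint, so the transition state should be central.

The geometry of the saddle point comes first. For the new carbon-oxygen bond the calculation gives a C3-O5 distance of 1.73 Å at the transition state, against a C3-O5 distance of 1.40 Å at the product end of the path. On this length, the blind forecast of 2.00 Å for C3-O5 at the transition state was 0.27 Å too long. For the bond that the acid gives up, the calculation gives an O8-H8 distance of 1.03 Å, set beside an O8-H8 distance of 0.98 Å at the reactant end of the path. On this length, the blind forecast of 1.25 Å for O8-H8 at the transition state was 0.22 Å too long. The hydrogen's contact to carbon is found with a C6-H8 distance of 1.86 Å.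

How far each bond has come is a matter of bond orders, and here by bond order is meant the Wiberg bond order in the IAO basis, by charge the IAO charge, at B3LYP-D3(BJ)/def2-SVP. By that count, C3-O5 stands at 55% of its change in bond order at the transition state, while O8-H8 stands at 15% of its change in bond order. For the third bond, C6-H8 stands at 14% of its change in bond order. The calculation finds that along the path C3-O5 changes before O8-H8, and that along the path O8-H8 and C6-H8 change together. In the mean, on average the three forming and breaking bonds stand at 28% of their change in bond order at the transition state. On the position of the saddle point along the path, the blind forecast that the transition state would be central does not hold: the transition state is early.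

The charges show where the electrons go while C3-O5 closes. The calculation gives -0.53 e on O5 at the reactant end of the path and -0.37 e on O5 at the transition state. At the methylene end it gives -0.34 e on C6 at the reactant end of the path and -0.56 e on C6 at the transition state. Between the molecules, partner A has given up 0.28 e of charge at the transition state.

The remaining question is the height of the climb. As to the convention, what follows is electronic energy at ωB97M-V/def2-TZVP on geometries from B3LYP-D3(BJ)/def2-SVP in the gas phase wherever nothing else is named, with each barrier counted from the complex of the two partners. Between its two ends the calculation gives a -23.0 kcal/mol reaction energy in electronic energy between the minima at the two ends of the path at ωB97M-V/def2-TZVP//B3LYP-D3(BJ)/def2-SVP in the gas phase. For the climb itself it gives a 46.1 kcal/mol barrier in electronic energy above the complex of the two partners at ωB97M-V/def2-TZVP//B3LYP-D3(BJ)/def2-SVP in the gas phase. On the barrier, the blind forecast of 30.0 kcal/mol for the barrier in electronic energy above the complex of the two partners at ωB97M-V/def2-TZVP//B3LYP-D3(BJ)/def2-SVP in the gas phase was 16.1 kcal/mol too low.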